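`C[N+:5](=[CH2:9])[CH2-:3].c1cncc([C:1]#[CH:2])c1>>C[N:5]1[CH2:9][CH:2]=[C:1](c2cccnc2)[CH2:3]1`

`C=C/[CH:9]=[N+:5](\C)[CH2-:3].c1cncc([C:1]#[CH:2])c1>>C=C[C@@H:9]1[N:5](C)[CH2:3][C:1](c2cccnc2)=[CH:2]1`

The pair shown is made of two reactions of a single class: from left to right as drawn, a 1,3-dipolar cycloaddition of an azomethine ylide to an alkyne each time.

One group separates the two structures: where the hydrogen member has a hydrogen atom on C9 of the ylide, the vinyl member has a vinyl group. The left-hand side of each reaction holds two molecules. One is the azomethine ylide, in which N5 carries a methyl group and a formal positive charge, is double-bonded to C9 and is single-bonded to C3, a methylene end with a formal negative charge. The other is the alkyne, with a pyridine ring on C1 and a hydrogen atom on C2. The right-hand side of each reaction holds one neutral molecule with a five-membered ring of N5, C9, C2, C1 and C3. Two bonds form in both members: C9-C2 and C3-C1. C9-N5 drops to a single bond, and the triple bond C2-C1 drops to a double bond. The formal charges on N5 and C3 are gone. Of the bonds among these atoms, none is gone entirely. The vinyl group stands directly on C9, an atom whose bonds change, on both sides: on the left-hand side C9 is the carbon of the carbon-nitrogen double bond, and on the right-hand side it is a ring carbon bonded to N5 and C2.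

Reaction energies are ranked with their signs, the more negative being the lower, and not ranked at 1.0 kcal/mol or less apart; the structures of reactants and products were optimised once, at B3LYP-D3(BJ)/def2-SVP, and their harmonic frequencies come from that level too; what is compared throughout is the reaction energy at B3LYP-D3(BJ)/def2-SVP in the gas phase; right-hand side less left-hand side, taken between the separate, relaxed molecules of the two sides: that is either member's reaction energy; each free energy is that of ideal gases at 1 atm and 298.15 K; both reactions join two molecules into one; the entropy lost with the free motion of two molecules enters only the free energy, with a plus sign. The hydrogen member's reaction energy in electronic energy amounts to -86.5 kcal/mol, the vinyl member's to -78.0 kcal/mol: the hydrogen member is lower in reaction energy by 8.5 kcal/mol. In free energy the reaction energy of the hydrogen member is -67.6 kcal/mol and that of the vinyl member -60.2 kcal/mol: the hydrogen member is lower in reaction energy by 7.4 kcal/mol. The vinyl member's reaction energy less the hydrogen member's equals the energy of an exchange on paper, in which the vinyl member's reaction runs forwards and the hydrogen member's backwards. Between electronic energy and free energy the shifts in reaction energy are +18.9 kcal/mol for the hydrogen member, +17.8 kcal/mol for the vinyl member; with its sign, the difference is +8.5 kcal/mol before and +7.4 kcal/mol after the change, 1.1 kcal/mol apart. Within the class (545 counted pairs from 374 reactions), signs aside, the median is 17.7 kcal/mol for a reaction energy's shift and 0.7 kcal/mol for a difference's change, and 1.6 kcal/mol bounds the change in eight pairs out of ten; a lower member can be named in electronic energy in 468 pairs: in free energy the same member is lower in 429, the other in none, and the call is too close in 39; this pair is part of that count. Looking ahead to the next pair of this class, take the difference in free energy to be its value in electronic energy: within 1.6 kcal/mol of that value eight times out of ten; the lower member stays the lower in 429 of 468 pairs that can be ranked; single reaction energies are shifted at least twice as much, 17.7 kcal/mol against 0.7 kcal/mol in the median; whether the harmonic treatment is right in itself, these counts do not say. This pair's own difference changes by 1.1 kcal/mol between the two settings, within the rule's 1.6 kcal/mol; and the hydrogen member keeps the lower reaction energy from electronic energy to free energy.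

How often such an estimate holds was counted on some computed cases of the class; for further cases it may hold less often.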